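Two ethers, `[CH2:1]=[CH:9][O:3][CH2:7]/[CH:6]=[CH:8]/CC#N` and `[CH2:1]=[CH:9][O:3][CH2:7]/[CH:6]=[CH:8]/c1ccc(C)cc1`, share one reacting skeleton and differ at one position. In each, O3 bears on one side a vinyl group that ends in the methylene carbon C1. On its other side stands the methylene carbon C7, joined to C6, which is double-bonded to C8. The group that varies sits directly on C8, an atom that gains a bond: cyanomethyl in one member, 4-methylphenyl in the other. The C1-C8 bond forms and the O3-C7 bond breaks, and the reacting atoms form a ring of six atoms, a chair at the transition state. In the same step, C9-O3 rises to a double bond, C7-C6 rises to a double bond, C1-C9 drops to a single bond and C6-C8 drops to a single bond.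

From the structures alone, the forecaster reasoned that the cyanomethyl group would act as a slightly electron-poor alkyl group, and that its influence on the barrier should be small. The forecaster expected the aryl ring to conjugate with the C6-C8 double bond in the reactant. It reasoned that the ring and its methyl group would stabilise the delocalised centre at C8 in the transition state. The forecaster concluded that this stabilisation should outweigh the conjugation lost from the reactant, and that the 4-methylphenyl member should have the lower barrier, and it guessed a figure for the gap.

Energies are given in electronic energy at ωB97M-V/def2-TZVP//B3LYP-D3(BJ)/def2-SVP in the gas phase, unless something else is named, and a barrier is counted from the reactant at its lowest located minimum. As to the ranking of the two members, the blind forecast that the 4-methylphenyl member would have the lower barrier holds: the barrier in electronic energy above the reactant at its lowest located minimum at ωB97M-V/def2-TZVP//B3LYP-D3(BJ)/def2-SVP in the gas phase for the cyanomethyl member, 34.5 kcal/mol, is higher than that for the 4-methylphenyl member, 33.2 kcal/mol. The blind forecast of 1.5 kcal/mol for the gap by which the 4-methylphenyl member would lie below the other, both barriers taken in electronic energy above the reactant at its lowest located minimum at ωB97M-V/def2-TZVP//B3LYP-D3(BJ)/def2-SVP in the gas phase, came out 0.2 kcal/mol too large, which counts as a hit. In the calculation, the barrier in electronic energy above the reactant at its lowest located minimum at ωB97M-V/def2-TZVP//B3LYP-D3(BJ)/def2-SVP in the gas phase of the 4-methylphenyl member lies 1.3 kcal/mol below that of the cyanomethyl member.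

The group stands on C8. The bond to ask about next is C1-C8, the one that forms at that atom. In the optimised structures, C1-C8 at the transition state of the cyanomethyl member, 2.34 Å, is shorter than that bond at the transition state of the 4-methylphenyl member, 2.39 Å. The bond that breaks is O3-C7, and C7 stands two bonds from C8. There, O3-C7 at the transition state of the 4-methylphenyl member, 2.00 Å, is longer than that bond at the transition state of the cyanomethyl member, 1.93 Å.

How far the two bonds have come is a question of bond order. The bond orders are of Wiberg's kind, in the IAO basis, at B3LYP-D3(BJ)/def2-SVP. Across the two members, the mean share of their change in bond order that the two forming and breaking bonds have made at the transition state of the cyanomethyl member, 43%, and that at the transition state of the 4-methylphenyl member, 45%, are about the same. Taking each member on its own, O3-C7 is further along than C1-C8 at the transition state of the cyanomethyl member, and O3-C7 is further along than C1-C8 at the transition state of the 4-methylphenyl member. On the evenness of the change, the synchronicity at the transition state of the 4-methylphenyl member, 0.66, is smaller than that at the transition state of the cyanomethyl member, 0.74. Along the path, the transition state is central in both members.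

The step ends at the aldehydes `[CH2:7]=[CH:6][C@@H:8](CC#N)[CH2:1][CH:9]=[O:3]` and `[CH2:7]=[CH:6][C@H:8]([CH2:1][CH:9]=[O:3])c1ccc(C)cc1`, each with a vinyl group on C8. For these end points, the reaction energy in electronic energy between the separate, relaxed molecules of the two sides at ωB97M-V/def2-TZVP//B3LYP-D3(BJ)/def2-SVP in the gas phase for the cyanomethyl member, -18.1 kcal/mol, is lower than that for the 4-methylphenyl member, -13.0 kcal/mol.

Does the O3-C7 distance at the transition state go along with the barrier here?

In this pair the lower barrier in electronic energy above the reactant at its lowest located minimum at ωB97M-V/def2-TZVP//B3LYP-D3(BJ)/def2-SVP in the gas phase goes with the longer O3-C7 distance at the transition state.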